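`C[C:1]1=[CH:2][C@H:4](C)[C:5](=[O:3])[CH2:9]1>>C[C:1](/[CH:2]=[CH:4]/C)=[CH2:9].[C-:5]#[O+:3]`

`C[C@H:4]1[CH:2]=[C:1](C=O)[CH2:9][C:5]1=[O:3]>>C/[CH:4]=[CH:2]/[C:1](C=O)=[CH2:9].[C-:5]#[O+:3]`

Each of the two reactions drawn here, read from left to right, is a cheletropic loss of carbon monoxide from a cyclic ketone to a diene.

One change separates the two structures: the methyl member carries a methyl group on C1, and the formyl member carries a formyl group there. The rest of the drawing is common to both. Each reactant is a five-membered cyclic ketone with ring atoms C1, C2, C4, C5 and C9, its carbonyl at C5-O3 and its ring double bond at C2-C1. C4 bears a methyl group and a hydrogen. Two bonds break, C4-C5 and C9-C5, and none forms between separate atoms. C2-C1 drops to a single bond, while C4-C2 and C1-C9 each rise to a double bond and C5-O3 rises to a triple bond. C1 stands in neither breaking bond; it sits next to C9, one end of C9-C5. The products are carbon monoxide, from C5 and O3, and an open-chain diene with C9 as a methylene end, the methyl group still on C4 and the changed group still on C1.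

At 1.0 kcal/mol or less a gap counts as too close to call; no structure is optimised anew for the other kind of energy: geometries and harmonic frequencies are those of B3LYP-D3(BJ)/def2-SVP; the zero of both barriers is the reactant at its lowest located minimum; the level and the medium stay the same throughout: B3LYP-D3(BJ)/def2-SVP, in the gas phase; a free energy here means 298.15 K and an ideal gas at 1 atm for every molecule.

In electronic energy the barrier is 52.8 kcal/mol for the methyl member and 49.6 kcal/mol for the formyl member; between the two lies a gap of 3.2 kcal/mol, the formyl member being the lower.

For the methyl member the barrier in free energy is 49.2 kcal/mol, for the formyl member it is 46.1 kcal/mol, a gap of 3.1 kcal/mol with the formyl member as the lower.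

From electronic energy to free energy the methyl member's barrier moves by -3.6 kcal/mol and the formyl member's by -3.5 kcal/mol; the gap, the formyl member's barrier less the methyl member's, goes from -3.2 kcal/mol to -3.1 kcal/mol: a move of 0.1 kcal/mol.

With 320 pairs of 264 reactions of this class counted, the same change of the kind of energy moves a barrier by 3.0 kcal/mol in the median and a pair's gap by 0.3 kcal/mol, sizes without sign; eight of ten gaps move by 0.8 kcal/mol or less; 131 of the pairs have a gap that is called in electronic energy: in free energy the order is kept in 111 of these, turned round in none and too close to call in 20; this pair is one of those counted.

Where a further pair of the class comes in, the estimate of the gap in free energy is the gap in electronic energy, to within 0.8 kcal/mol in eight cases of ten; a single barrier is another matter: its median move, 3.0 kcal/mol, is at least twice the gap's, 0.3 kcal/mol; how true the harmonic treatment is lies outside these numbers.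

This pair's gap moves by 0.1 kcal/mol, within the 0.8 kcal/mol that eight of ten keep; the order of the two holds, with the formyl member the lower in electronic energy as in free energy.

How often such an estimate holds was counted on some computed cases of the class; for further cases it may hold less often.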